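On seeing `O=[C:8]1OC[C@:2]12[O:4][CH2:3]2`, the forecaster thought of a spiro system whose two small rings would carry a great deal of stored energy. As drawn, a four-membered lactone and a three-membered epoxide share the carbon C2. On the way to `O=[C:8]1OC[C-:2]=[O+:4][CH2:3]1`, C2-C3 breaks, C8-C2 breaks, and C8-C3 forms, so the acyl carbon C8 moves from C2 to C3 and a six-membered ring results. The forecaster reasoned that the product would be high in energy, and it reasoned that opening the two small rings should pay back part of that cost. The forecaster argued that two bonds would have to be given up for one gained, and that the atoms of the new bond should start apart from each other. From this it expected a barrier above that of ordinary pericyclic rearrangements. The forecaster pictured a late saddle point, with both breaking bonds expected to be stretched and the new bond expected to be largely made.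

What has to be known before anything else? Whether the migration happens in one go or in parts. On the computed path, the path has a single stage.

Next, how far apart are the atoms where the energy peaks? Take the lactone bond. The optimised reactant has a C8-C2 distance of 1.52 Å at the reactant end of the path, and the saddle point has a C8-C2 distance of 1.91 Å at the transition state. For this bond, the forecast of 2.10 Å for C8-C2 came out 0.19 Å too long.

What of the epoxide bond? It starts from a C2-C3 distance of 1.47 Å at the reactant end of the path and reaches a C2-C3 distance of 1.84 Å at the transition state. The forecast of 2.00 Å for C2-C3 came out 0.16 Å too long.

The new bond needs the same two readings. The calculation finds a C8-C3 distance of 1.70 Å, set against a C8-C3 distance of 1.51 Å at the product end of the path.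

Lengths alone do not say how much bonding is left, and a convention is needed for that: charges are IAO charges and bond orders are Wiberg bond orders in the IAO basis, at B3LYP-D3(BJ)/def2-SVP. By that count, C8-C3 has made 68% of its change in bond order at the transition state, and C8-C2 has made 58% of its change in bond order. For the epoxide bond, C2-C3 has made 69% of its change in bond order. Over the set, the three forming and breaking bonds have made 65% of their change in bond order on average. As to where the saddle point lies along the path, the blind forecast that the transition state would be late holds: this is a late transition state.

Only the energies remain, and they need their own convention: energies are given in electronic energy at ωB97M-V/def2-TZVP//B3LYP-D3(BJ)/def2-SVP in the gas phase, unless something else is named, and a barrier is counted from the minimum at the reactant end of the path. How does the product end stand against the reactant end? The two minima are separated by a reaction energy in electronic energy between the minima at the two ends of the path at ωB97M-V/def2-TZVP//B3LYP-D3(BJ)/def2-SVP in the gas phase that comes to 24.9 kcal/mol. How high is the climb, and does the answer depend on the functional? At the geometry's own level there is a 75.4 kcal/mol barrier in electronic energy above the minimum at the reactant end of the path at B3LYP-D3(BJ)/def2-SVP in the gas phase. A second functional yields a 73.1 kcal/mol barrier in electronic energy above the minimum at the reactant end of the path at M06-2X/def2-TZVP//B3LYP-D3(BJ)/def2-SVP in the gas phase. The third comes to a 73.3 kcal/mol barrier in electronic energy above the minimum at the reactant end of the path at ωB97M-V/def2-TZVP//B3LYP-D3(BJ)/def2-SVP in the gas phase. On the height of this climb, the blind forecast of 45.0 kcal/mol for the barrier in electronic energy above the minimum at the reactant end of the path at ωB97M-V/def2-TZVP//B3LYP-D3(BJ)/def2-SVP in the gas phase came out 28.3 kcal/mol too low.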